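`O[C:2](=[N+:8]=[CH-:3])[CH:7]=[CH2:6]`

One bond has to be made: C6-C3 forms, joining the terminal methylene carbon C6 of the vinyl group to the carbanionic carbon C3 at the opposite end of the chain. No bond is broken outright. In the open reactant `O[C:2](=[N+:8]=[CH-:3])[CH:7]=[CH2:6]`, the carbon C2 carries the hydroxyl group, the vinyl carbon C7 and the positively charged nitrogen N8, which in turn holds C3. As the chain closes, C6-C7 drops to a single bond, C2-C7 rises to a double bond, and C2-N8 drops to a single bond. The product `O[C:2]1=[CH:7][CH2:6][CH:3]=[N:8]1` is a five-membered ring without formal charges, in which C6 has become a saturated methylene carbon between C7 and C3. At the saddle point the reacting atoms C3, N8, C2, C7 and C6 form a ring of five atoms.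

The saddle point and the minima on both sides were optimised at B3LYP-D3(BJ)/def2-SVP; every other level enters as a single point on those geometries. How high is the climb to this ring closure, and by how much does the number move when the level is changed? A convention is needed before any energy appears: the level is B3LYP-D3(BJ)/def2-SVP in the gas phase and the energies are given in electronic energy, unless something else is named; a barrier is counted from the minimum at the reactant end of the path.

The shifts come before the barriers themselves. For the dispersion correction, the calculation finds that at B3LYP-D3(BJ)/def2-SVP, in electronic energy, the D3(BJ) dispersion term moves the barrier, counted from the minimum at the reactant end of the path, by 0.8 kcal/mol, which counts as about the same. For the other level, in electronic energy in the gas phase, the change from B3LYP-D3(BJ)/def2-SVP to ωB97M-V/def2-TZVP//B3LYP-D3(BJ)/def2-SVP lowers the barrier, counted from the minimum at the reactant end of the path, by 1.7 kcal/mol.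

The barriers can now be set side by side: on the geometries optimised at B3LYP-D3(BJ)/def2-SVP, the saddle point's and those of the minima on both sides, the barrier in electronic energy above the minimum at the reactant end of the path in the gas phase comes to 9.5 kcal/mol at B3LYP-D3(BJ)/def2-SVP, 10.4 kcal/mol at B3LYP/def2-SVP and 7.9 kcal/mol at ωB97M-V/def2-TZVP.

What does the closure yield between the two minima? The geometry's own level gives a reaction energy in electronic energy between the minima at the two ends of the path at B3LYP-D3(BJ)/def2-SVP in the gas phase that comes to -48.3 kcal/mol. With the dispersion term left out, the computed result is a reaction energy in electronic energy between the minima at the two ends of the path at B3LYP/def2-SVP//B3LYP-D3(BJ)/def2-SVP in the gas phase that comes to -47.9 kcal/mol. The remaining single point returns a reaction energy in electronic energy between the minima at the two ends of the path at ωB97M-V/def2-TZVP//B3LYP-D3(BJ)/def2-SVP in the gas phase that comes to -55.6 kcal/mol.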